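In `O=[N+]([O-])[c:11]1[c:8]([O:10][CH2:4][CH:1]=[CH2:6])cc[cH:5][cH:9]1` an allyl group hangs on the ether oxygen O10, which is bonded to ring carbon C8. The neighbouring ring carbon C11 carries the nitro group, and the allyl chain runs from the methylene C4 through C1 to the terminal methylene C6. The product `O=[N+]([O-])[C@:11]1([CH2:6][CH:1]=[CH2:4])[C:8](=[O:10])C=C[CH:5]=[CH:9]1` has the allyl group on C11, now bound through C6, beside the nitro group on a carbon with four substituents. Read from the drawings, C11-C6 forms and O10-C4 breaks. C8-O10 rises to a double bond, and C4-C1 likewise gains double-bond character, while C1-C6 drops to a single bond. The six atoms O10, C4, C1, C6, C11 and C8 make up the ring in which this happens, and its shape at the saddle point is a chair. The structures leave several questions open. How far apart are the two pairs of atoms at the saddle point? Which of the two bonds has come further there? What does the step cost, given that C11 already bears a nitro group and the benzene ring is given up?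

The optimised saddle point has lengths of 2.19 Å for C11-C6 and 2.20 Å for O10-C4 at the transition state. For the extent of change a definition is needed: by bond order is meant the Wiberg bond order in the IAO basis, by charge the IAO charge, at B3LYP-D3(BJ)/def2-SVP. On that scale O10-C4 has made 74% of its change in bond order at the transition state, whereas C11-C6 has made 38% of its change in bond order. As for the sequence, along the path O10-C4 changes before C11-C6, and the path runs in one stage. Does the oxygen take up charge while its bond to C4 opens? The computed values are a charge of -0.35 e on O10 at the reactant end of the path and a charge of -0.42 e on O10 at the transition state. Several changing bonds lie outside the six-membered ring of reacting atoms, and the ring carbons next to C11 are part of the question about the benzene ring. There the calculation finds a C9-C11 bond order of 1.22 and a C5-C9 bond order of 1.60.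

Now the energies, for which one convention applies: what follows is free energy (harmonic, 1 atm) at ωB97M-V/def2-TZVP on geometries from B3LYP-D3(BJ)/def2-SVP in the gas phase wherever nothing else is named, with each barrier counted from the reactant at its lowest located minimum. The climb to the chair saddle point comes out as a barrier of 38.2 kcal/mol in free energy (harmonic, 1 atm) above the reactant at its lowest located minimum at ωB97M-V/def2-TZVP//B3LYP-D3(BJ)/def2-SVP in the gas phase. Where does the step end? The dienone product is reached with a 6.2 kcal/mol reaction energy in free energy (harmonic, 1 atm) between the separate, relaxed molecules of the two sides at ωB97M-V/def2-TZVP//B3LYP-D3(BJ)/def2-SVP in the gas phase.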